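The bonds to be made and broken are named here by the atom labels of `C=[C:6](O/[C:7](C)=[CH:5]/N)[OH:2]>>C=[C:6]1O[C:7]1(C)[CH:5](N)[OH:2]`. The steps classed with this one are steps that start from one molecule, taken from a public data set and computed anew; they share one pattern of bonds with it: a carbon-carbon bond forms, a carbon-oxygen bond forms, a carbon-oxygen bond breaks and a carbon-carbon double bond becomes a single bond. In the steps of one class the same bonds change and the same ones share an atom; the members have at most 10 non-hydrogen atoms. The reactant is an open-chain molecule in which a single unlabelled oxygen links C6 to C7. C6 bears the hydroxyl oxygen O2 and is double-bonded to a methylene end. C7 bears a methyl group and is double-bonded to C5, which in turn bears one hydrogen and an amino group. Across the C7-C5 double bond, the linking oxygen and the amino group stand trans as drawn. C6-O2 breaks, and O2 with its hydrogen leaves C6. C5-O2 forms at the carbon that carries the amino group. C6-C7 forms between the two carbons flanking the linking oxygen, and C7-C5 drops to a single bond. At the saddle point, C5, C7, C6 and O2 make up a ring of four atoms. The product holds a new ring of three atoms, made of C6, C7 and the linking oxygen. C6 now bears the methylene end outside that ring and no hydroxyl group; C7 bears the methyl group and C5; C5 bears a hydrogen, the amino group and the hydroxyl group. Counted from the minimum at the reactant end of the path: electronic energies, gas phase, geometries from B3LYP-D3(BJ)/def2-SVP throughout. 77.5 kcal/mol at M06-2X/def2-TZVP, 74.2 kcal/mol at ωB97M-V/def2-TZVP: this step's barrier moves by -3.3 kcal/mol between the two. Over 125 steps of the class, computed alike, that change has a median of -2.7 kcal/mol; its middle eight tenths run from -3.8 kcal/mol to -1.8 kcal/mol: this step lies inside that span. For a next step computed alike expect the barrier at ωB97M-V/def2-TZVP within 1.1 kcal/mol of its barrier at M06-2X/def2-TZVP plus the class's median: eight of ten or more of the counted steps lay inside. Taken as it is, this step's barrier at M06-2X/def2-TZVP misses the one at ωB97M-V/def2-TZVP by 3.3 kcal/mol; the sum with the median, 74.8 kcal/mol, is 0.6 kcal/mol off, within the allowance. The 125 steps counted include this step.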